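On seeing `C=C(CC=C(N)N)NN` beside `C=C1CC1C(N)(N)NN`, the forecaster thought of a migration: the hydrazino group would move from one carbon to another while a small ring closes beneath it. What do the drawn structures themselves say? In the labelled reaction `C=[C:6](C[CH:2]=[C:1](N)N)[NH:8]N>>C=[C:6]1C[CH:2]1[C:1](N)(N)[NH:8]N`, C6 carries a terminal methylene group and the hydrazino nitrogen N8, and C1 carries two amino groups. C6-C2 forms and closes a three-membered ring. N8-C1 forms. N8-C6 breaks. C1-C2 drops to a single bond. The methylene double bond on C6 is drawn unchanged on both sides.

How hard should such a step be? The forecaster pictured the nitrogen bridging over the four reacting atoms, and it reasoned that N8 would have to keep partial bonding to both carbons while the ring was still closing. The forecaster judged that the substituents would give little help. It reasoned that the two amino groups should make C1 unwelcoming to an incoming lone pair, and that the hydrazino group should leave an enamine carbon poorly. The forecaster concluded that the barrier would lie above ordinary pericyclic values.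

What of the geometry? The forecaster expected C6-C2 to be the longer of the two forming bonds, since it thought that ring closure would trail a nitrogen already engaged with C1. The forecaster assumed that N8-C6 would be stretched but still present. The forecaster inferred that the saddle point should lie midway between the two ends of the path, since it thought both new bonds would be substantially made and the old one incompletely broken.

What has to be known before any of this can be weighed? The saddle point must be a genuine one, and its distances must be on the page. The optimised structure, in which the reacting atoms form a ring of four, has a single imaginary frequency of 448i cm-1. Which stretch carries that mode? C6-C2 makes up 68% of the stretching of the three forming and breaking bonds in the imaginary mode, and N8-C6 makes up 25% of the stretching of the three forming and breaking bonds in the imaginary mode.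

Now the ring-closing distance. The calculation finds C6-C2 measuring 1.76 Å at the transition state, against C6-C2 measuring 1.47 Å at the product end of the path. On this carbon-carbon contact, the blind forecast of 2.20 Å for C6-C2 at the transition state was 0.44 Å too long.

How close has the nitrogen come to its new carbon? The same structure shows N8-C1 measuring 1.60 Å, and the path ends with N8-C1 measuring 1.47 Å at the product end of the path. The blind forecast of 1.90 Å for N8-C1 at the transition state was 0.30 Å too long.

And the bond that the nitrogen gives up? It starts as N8-C6 measuring 1.38 Å at the reactant end of the path. Set beside the new bond to nitrogen, N8-C1 at the transition state, 1.60 Å, and N8-C6, 1.58 Å, are about the same.

Distances alone leave open how much bonding each contact holds. A convention is needed here: charges are IAO charges and bond orders are Wiberg bond orders in the IAO basis, at B3LYP-D3(BJ)/def2-SVP. In these terms C6-C2 has made 61% of its change in bond order at the transition state, while N8-C1 has made 80% of its change in bond order. For the departing bond, N8-C6 has made 35% of its change in bond order. The former double bond appears as C1-C2 with a bond order of 1.01. Does the nitrogen change its charge on the way? It carries -0.25 e on N8 at the reactant end of the path and -0.06 e on N8 at the transition state. The sequence is a separate question: along the path C6-C2 lags behind N8-C1, and along the path C6-C2 changes before N8-C6. Is there any pause along the way? The path has a single stage.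

Where, then, does the saddle point stand between the two minima? On average the three forming and breaking bonds stand at 59% of their change in bond order at the transition state. As to its place on the path, the blind forecast that the transition state would be central holds: the transition state is central.

The energies remain, and they need their own convention: barriers are counted from the minimum at the reactant end of the path; unless something else is named they are given in electronic energy, in the gas phase, at ωB97M-V/def2-TZVP//B3LYP-D3(BJ)/def2-SVP. What does the product cost relative to the open chain? The step comes with a 26.3 kcal/mol reaction energy in electronic energy between the minima at the two ends of the path at ωB97M-V/def2-TZVP//B3LYP-D3(BJ)/def2-SVP in the gas phase. How high is the climb, and does the answer depend on the functional? One functional yields a 79.9 kcal/mol barrier in electronic energy above the minimum at the reactant end of the path at B3LYP-D3(BJ)/def2-SVP in the gas phase. A second yields a 77.5 kcal/mol barrier in electronic energy above the minimum at the reactant end of the path at M06-2X/def2-TZVP//B3LYP-D3(BJ)/def2-SVP in the gas phase. The third yields a 76.6 kcal/mol barrier in electronic energy above the minimum at the reactant end of the path at ωB97M-V/def2-TZVP//B3LYP-D3(BJ)/def2-SVP in the gas phase. For the height of the step, the blind forecast of 58.0 kcal/mol for the barrier in electronic energy above the minimum at the reactant end of the path at ωB97M-V/def2-TZVP//B3LYP-D3(BJ)/def2-SVP in the gas phase was 18.6 kcal/mol too low.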